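Start with what sits at the reacting atoms in `[CH:8]#[CH:2].C[B:9](C)[Cl:1]>>C[B:9](C)/[CH:8]=[CH:2]\[Cl:1]`. What do you have on the left? One molecule is ethyne, `[CH:8]#[CH:2]`, where C8 and C2 share a triple bond and each carries one hydrogen. The other is chlorodimethylborane, `C[B:9](C)[Cl:1]`, where B9 has three neighbours: two methyl groups and Cl1. The step drawn here, read from left to right, is a haloboration of an alkyne, boron and the halogen adding to one side over four centres. Which bonds change? You draw C8-B9 and C2-Cl1 as new bonds, and B9-Cl1 breaks. What is new on the right? C8-C2 is now drawn as a double bond, C8 bears the dimethylboryl group beside its hydrogen, C2 bears the chlorine beside its hydrogen, and you find boron and chlorine cis across that double bond. Counted from the separated molecules: electronic energies, gas phase, geometries from B3LYP-D3(BJ)/def2-SVP throughout. From B3LYP-D3(BJ)/def2-SVP to B3LYP-D3(BJ)/def2-TZVP this step's barrier goes from 16.7 kcal/mol to 19.6 kcal/mol: by +2.9 kcal/mol. Among the 87 steps of its class computed alike the median move is +4.1 kcal/mol; between +2.8 kcal/mol and +5.2 kcal/mol lie eight of ten: this step lies inside that span. On a next step computed alike the B3LYP-D3(BJ)/def2-SVP barrier and the class's median together estimate the barrier that B3LYP-D3(BJ)/def2-TZVP would give, allowance 1.3 kcal/mol: among the steps counted the allowance covered eight of ten or more. Left as they are, this step's two barriers are 2.9 kcal/mol apart; the sum with the median is 20.8 kcal/mol, 1.2 kcal/mol the distance left: within the allowance. This step is one of the 87 steps counted.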